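What barrier does this substrate face with the cyclobutene, and how long are the two bonds being made at the saddle point?

Let us begin with what the forecaster could see, and what it could not. It had the drawn structures, the list of bonds that change and the question, but it had no number from the calculation. This is the reaction it saw: `c1cc(ccc1-[c:11]1[n:4][n:5][c:2](C)[n:1][n:6]1)C(Nc1sc(-c2n(c(c(C)n2)[N+]([O-])=O)C)nn1)=O.C1[CH:7]=[CH:9]C1>>c1cc(C(Nc2nnc(-c3n(c([N+]([O-])=O)c(C)n3)C)s2)=O)ccc1[C@@:11]12[C@@H:7]3[C@H:9]([C@:2]([N:1]=[N:6]1)(C)[N:5]=[N:4]2)CC3`

Read the drawing slowly. The substrate holds a six-membered ring of four nitrogen atoms and two carbon atoms. One of those carbons, C2, bears a methyl group. The other, C11, bears a benzene ring that carries an amide group. Beyond the amide lies a tail of two further five-membered rings, one of them bearing a nitro group. The cyclobutene is a four-membered ring with one double bond. That double bond joins C7 and C9. Two bonds form, C11-C7 and C2-C9. In the drawn product C7-C9 turns into a single bond, while N5-N4 and N6-N1 rise to double bonds.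

As drawn, the step is a cycloaddition of an alkene to a tetrazine, as far as the bicycle that still holds nitrogen.

The forecaster pictured the electron-poor ring as a diene acting through C2 and C11. It reasoned that the double bond of the cyclobutene should distort more easily than that of an open alkene. The forecaster thought that the methyl group would raise the barrier and that the aryl group with its amide would help. It argued that the heteroaryl tail might touch the alkene and bind the partners, and that this binding should add to the barrier.

For the geometry, the forecaster reasoned that a strong release of energy should give an early transition state with long forming bonds. It assumed that the disruption of the ring would temper this. The forecaster expected the two ends to differ. It reasoned that the aryl group on C11 would lose its conjugation with the ring as that carbon pyramidalized. It argued that attack at C2 should push electron density toward the side that the aryl group could stabilize. It concluded that C2-C9 should be the shorter forming bond and that C11-C7 should be the longer.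

Now to the calculation.

Both geometries and energies were computed with OrbMol v2, which is a neural network potential. The potential stands in for ωB97M-V in def2-TZVPD. A small network taught on related steps at the potential's target DFT level corrected geometries and energies alike.

Gas-phase electronic energy is meant, counted from the complex of the two partners.

The step faces an activation barrier of 14.8 kcal/mol, and the blind guess of 16.0 kcal/mol for the barrier came out 1.2 kcal/mol too high. The whole step comes with an energy change of -23.5 kcal/mol between the two end minima. Only one starting arrangement and conformer of the partners was followed.

Next, the bonds themselves. Charges and Wiberg bond orders were taken from GFN2-xTB. The two new bonds show a C11-C7 bond order of 0.28 at the transition state and a C2-C9 bond order of 0.31. The alkene bond of the cyclobutene shows a C7-C9 bond order of 1.52. Around C11 the ring has an N4-C11 bond order of 1.22 and a C11-N6 bond order of 1.24. Around C2 it has a C2-N5 bond order of 1.23 and a C2-N1 bond order of 1.23. The nitrogen pairs show an N5-N4 bond order of 1.55 and an N6-N1 bond order of 1.53.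

In the product the two new bonds appear with C11-C7 at 1.55 Å at the end of the path and C2-C9 measuring 1.54 Å in the path's last minimum.

Now the lengths you asked about. The optimised saddle structure has C11-C7 at 2.17 Å at the saddle, and the guess of 2.28 Å for C11-C7 ended up 0.11 Å too long. For the other new bond, the computation returns C2-C9 of length 2.13 Å at the transition state, and the forecast of 2.20 Å for C2-C9 came out 0.07 Å too long.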